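As drawn in `CC[C:9](C)=[C:6]=O.CCC[CH:4]=[O:8]>>CCC[C@H:4]1[C@:9](C)(CC)[C:6](=O)[O:8]1`, the end carbon C9 of ethyl methyl ketene carries a methyl group and an ethyl group, and its neighbour C6 is the central ketene carbon, which bears a doubly bonded oxygen besides C9. The second molecule is butanal, a straight-chain aldehyde: its carbonyl carbon C4 carries a propyl group and one hydrogen, and its carbonyl oxygen O8 is bonded to C4 alone. Two bonds form between these molecules. C9-C4 forms between the end carbon of the ketene and the aldehyde carbon, and C6-O8 forms between the central ketene carbon and the aldehyde oxygen. Of the double bonds in the starting molecules, C9-C6 drops to a single bond and C4-O8 drops to a single bond. The product has a new four-membered ring of three carbon atoms and one oxygen atom. C9 now bears four carbon neighbours, C4 bears a singly bonded oxygen, and C6 is the carbonyl carbon of a cyclic ester. C4 and C9 are stereocentres as drawn. For this reaction's class there is a card (the numbers of one class's reactions, counted together), made from 43 reactions that we computed ourselves; as drawn, each is a [2+2] cycloaddition of a ketene with a carbonyl compound to a beta-lactone; these reactions all pair dichloroketene, or a ketene with a methyl group and a further group on its end carbon, with an aliphatic aldehyde. Measured from the separated molecules, every barrier here is an electronic energy at ωB97M-V/def2-TZVP//B3LYP-D3(BJ)/def2-SVP in the gas phase. Half of the card's barriers lie under 20.5 kcal/mol, half over it; the middle eight tenths reach from 14.8 kcal/mol to 26.1 kcal/mol. The card checks itself: one member is left out and estimated by the median of the rest, and so each in turn; the mean miss is 3.4 kcal/mol, and 37% of the members are met within two kcal/mol. For this reaction, left out of the count, the card says 20.3 kcal/mol. The calculation on this reaction itself puts the barrier at 25.5 kcal/mol. This barrier lies inside the span in which eight of ten of the card's barriers lie. The estimate stands 5.2 kcal/mol too low, which is larger than the 3.4 kcal/mol that the card errs by on the mean. At the saddle point, for C9-C4 eight of ten of the card's reactions have 2.11 Å to 2.60 Å, the card estimates 2.39 Å, and the calculation gives 2.30 Å; for C6-O8 eight of ten of the card's reactions have 1.58 Å to 2.08 Å, the card estimates 1.86 Å, and the calculation gives 1.86 Å.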